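Question: which bonds change in the step `[OH+]=C([CH:9]=[CH2:3])/[C:1](F)=[CH:4]/F>>OC1=[C:1](F)[C@@H:4](F)[CH2:3][CH+:9]1`, and what barrier does it carry?

The reactant is built around one unlabelled central carbon, double-bonded to an oxygen that bears a hydrogen and the formal positive charge. This carbon carries two unsaturated arms. One arm is a vinyl group: C9, bonded to the central carbon, bears one hydrogen, and C3, the methylene end, bears two. The other arm is a difluorinated alkene: C1, bonded to the central carbon, bears a fluorine, and C4, at the outer end, bears a fluorine and a hydrogen. The step drawn here, read from left to right, is a Nazarov cyclisation.

C3 and C4 stand at the two ends of a chain of five carbons: C3, C9, the central carbon, C1, C4. In the reactant, these two atoms are linked only through that chain. In this step, C3-C4 forms. C3-C9 drops to a single bond, and C1-C4 drops to a single bond.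

The product is a ring of five carbons. Its new carbon-carbon double bond joins C1, still bearing its fluorine, to the former carbonyl carbon, which now bears a hydroxy group. C4 is a drawn stereocentre, bearing fluorine and hydrogen and bonded to C1 and C3. C3 is a ring methylene. C9 bears one hydrogen and, as drawn, the formal positive charge, which stood on oxygen in the reactant.

Barriers from the reactant at its lowest located minimum, in electronic energy, in the gas phase, on geometries optimised at B3LYP-D3(BJ)/def2-SVP. 20.4 kcal/mol at B3LYP-D3(BJ)/def2-SVP, 19.8 kcal/mol at B3LYP-D3(BJ)/def2-TZVP: this step's barrier moves by -0.6 kcal/mol between the two. That move has a median of -0.4 kcal/mol in its class (133 steps computed alike) and runs from -1.4 kcal/mol to +0.2 kcal/mol in eight of ten: this step lies inside that span. A small median move, -0.4 kcal/mol: what counts on a next step of this class computed alike is the allowance, 1.0 kcal/mol around the barrier at B3LYP-D3(BJ)/def2-SVP with the median added: it held in eight of ten or more of these steps. For this step too the sum came within the allowance: 20.0 kcal/mol, 0.2 kcal/mol from its barrier at B3LYP-D3(BJ)/def2-TZVP; with nothing added the two barriers lie 0.6 kcal/mol apart; this step is one of the 133 steps counted.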